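A: Start from `O[C:1]#[C:3][NH:6][CH2:4][CH2:9]O`. C1 carries a hydroxyl group and is triply bonded to C3. C3 is attached to N6, which bears one hydrogen. N6 is attached to the methylene C4, and C4 to the methylene C9, which carries the other hydroxyl group.

B: And the other end of the path?

A: `[H]/[O+]=[C:1](/[C-:3]=[NH+:6]\[CH2-:4])[CH2:9]O`. There C9, still with its hydroxyl group, is attached to C1. C4 remains on N6 as a terminal methylene carbon. The drawing puts formal positive charges on N6 and on the oxygen of C1, and formal negative charges on C3 and C4.

B: Then the hydroxymethyl group changes its place. Which bonds does that involve?

A: C9-C4 breaks and C9-C1 forms, in the same step. The triple bond between C1 and C3 is drawn as a single bond in the product, C1 is drawn doubly bonded to its oxygen, and C3 is drawn doubly bonded to N6.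

B: Where do the geometries come from?

A: The saddle point and the minima on both sides were optimised at B3LYP-D3(BJ)/def2-SVP. Every other level is a single point on those structures.

B: Then two things are open. How high is the barrier at each level? By how much does each differ from the value at the geometry's own level? Give me the convention before any energy.

A: Here it is: unless something else is named, an energy here is an electronic energy at B3LYP-D3(BJ)/def2-SVP in the gas phase, and a barrier is counted from the minimum at the reactant end of the path.

B: Now the barriers.

A: For this carbon shift, with the saddle point and the minima on both sides kept as optimised at B3LYP-D3(BJ)/def2-SVP, the barrier in electronic energy above the minimum at the reactant end of the path in the gas phase comes to 68.7 kcal/mol at B3LYP-D3(BJ)/def2-SVP, 70.7 kcal/mol at B3LYP/def2-SVP, 78.4 kcal/mol at M06-2X/def2-TZVP and 75.6 kcal/mol at ωB97M-V/def2-TZVP.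

B: And the reaction energies, in the same order of levels?

A: At the geometry's own level the product lies at a 15.5 kcal/mol reaction energy in electronic energy between the minima at the two ends of the path at B3LYP-D3(BJ)/def2-SVP in the gas phase. The next level yields a 15.9 kcal/mol reaction energy in electronic energy between the minima at the two ends of the path at B3LYP/def2-SVP//B3LYP-D3(BJ)/def2-SVP in the gas phase. Then comes a 21.6 kcal/mol reaction energy in electronic energy between the minima at the two ends of the path at M06-2X/def2-TZVP//B3LYP-D3(BJ)/def2-SVP in the gas phase. The remaining one is a 20.1 kcal/mol reaction energy in electronic energy between the minima at the two ends of the path at ωB97M-V/def2-TZVP//B3LYP-D3(BJ)/def2-SVP in the gas phase.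

B: Now the shifts in the barrier against the geometry's own level.

A: In the calculation, going from B3LYP-D3(BJ)/def2-SVP to B3LYP/def2-SVP//B3LYP-D3(BJ)/def2-SVP, in electronic energy in the gas phase, raises the barrier, counted from the minimum at the reactant end of the path, by 2.0 kcal/mol.

B: Next level?

A: Going from B3LYP-D3(BJ)/def2-SVP to M06-2X/def2-TZVP//B3LYP-D3(BJ)/def2-SVP, in electronic energy in the gas phase, raises the barrier, counted from the minimum at the reactant end of the path, by 9.7 kcal/mol.

B: And the remaining level?

A: Going from B3LYP-D3(BJ)/def2-SVP to ωB97M-V/def2-TZVP//B3LYP-D3(BJ)/def2-SVP, in electronic energy in the gas phase, raises the barrier, counted from the minimum at the reactant end of the path, by 6.9 kcal/mol.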